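Notes to self on `C[C:6]([C:7](=[O:2])[NH:9]O)=[CH2:4]>>C[C:6](=[C:7]=[O:2])[CH2:4][NH:9]O`. Start with what is drawn. The reactant `[CH2:4]=[C:6](C)[C:7](=[O:2])[NH:9]O` has a carbonyl carbon C7 that carries O2 and the nitrogen N9. N9 itself bears a hydrogen and a hydroxyl group. C7 is joined to C6, which carries a methyl group and the terminal methylene C4. In the product `C[C:6](=[C:7]=[O:2])[CH2:4][NH:9]O` the nitrogen group sits on C4, and C6, C7 and O2 make up a cumulated chain.

Bookkeeping of the bonds: N9-C4 forms. N9-C7 breaks. C6-C4 drops to a single bond. C7-C6 rises to a double bond. The reacting atoms N9, C7, C6 and C4 make a ring of four atoms at the transition state.

What would one say from the structures alone? The forecaster reasoned that the nitrogen could not overlap with both carbon ends at once in so small a ring, so it expected a costly shift. It also argued that an amide-type bond to nitrogen would be traded for an ordinary bond to a methylene carbon plus a high-energy cumulated group. The methyl on C6 and the hydroxyl on N9 were expected to help somewhat, but the forecaster thought that they would not alter the essentials. From the energy cost of the product the forecaster inferred that the saddle point should look like the product side. It pictured the bond from nitrogen to the carbonyl carbon as largely gone there, with the bond to the methylene end expected to come afterwards. With cleavage on the ascent and bond making on the descent, the forecaster concluded that the path would run in two stages through one transition state.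

Now along the path. Conventions once, so I do not mix them up afterwards: barriers are counted from the minimum at the reactant end of the path; unless something else is named they are given in electronic energy, in the gas phase, at B3LYP-D3(BJ)/def2-SVP. Also, the bond orders are of Wiberg's kind, in the IAO basis.

The thing to watch on the way up is the pair of bonds at nitrogen, read side by side. Just below the top, 25% into the stretch of the path in which the bonds change, the electronic energy at B3LYP-D3(BJ)/def2-SVP in the gas phase stands at 52.5 kcal/mol above the minimum at the reactant end of the path; N9-C4 is 1.99 Å long (bond order 0.42), N9-C7 is 1.50 Å long (0.92).

How high is the top itself? The path's own profile shows a 54.2 kcal/mol barrier in electronic energy above the minimum at the reactant end of the path at B3LYP-D3(BJ)/def2-SVP in the gas phase. A single-point check on the same geometry has a 55.5 kcal/mol barrier in electronic energy above the minimum at the reactant end of the path at ωB97M-V/def2-TZVP//B3LYP-D3(BJ)/def2-SVP in the gas phase. On the height, the blind forecast of 52.0 kcal/mol for the barrier in electronic energy above the minimum at the reactant end of the path at B3LYP-D3(BJ)/def2-SVP in the gas phase came out 2.2 kcal/mol too low.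

Where along the bond changes does the top lie? The transition state comes at 30% of the stretch of the path in which the bonds change. The blind forecast that the transition state would be late does not hold: judged by how far the bond changes have come, the transition state is central.

Next, look again at the same two bonds at nitrogen past the saddle point, on the product side. There, 50% into the stretch of the path in which the bonds change, the electronic energy at B3LYP-D3(BJ)/def2-SVP in the gas phase stands at 41.8 kcal/mol above the minimum at the reactant end of the path; N9-C4 is 1.53 Å long (bond order 0.91), N9-C7 is 1.62 Å long (0.65).

Which of the two moves when? For N9-C4 the marker is this: N9-C4 reaches half of its change at 28% of the stretch of the path in which the bonds change. For its partner, N9-C7 reaches half of its change at 56% of that stretch. As for the sequence, the blind forecast that N9-C7 would change before N9-C4 along the path does not hold: along the path N9-C4 changes before N9-C7.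

What remains is the overall form of the path, and here the forecast that the path would run in two stages holds: the path runs in two stages through a single transition state, with no minimum between them.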